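`CC(=O)[N-:4][N+:8](C)=[CH2:7].C[C:5]#[CH:2]`

The azomethine imine carries an acetyl group on N4, which bears the formal negative charge, and a methyl group on N8, which bears the formal positive charge; C7 is a methylene end, doubly bonded to N8 and carrying two hydrogens. The alkyne is propyne: C5 carries a methyl group and C2 a single hydrogen. The reaction as drawn is `CC(=O)[N-:4][N+:8](C)=[CH2:7].C[C:5]#[CH:2]>>CC(=O)[N:4]1[N:8](C)[CH2:7][CH:2]=[C:5]1C`. As drawn, from left to right, this step is a 1,3-dipolar cycloaddition of an azomethine imine to an alkyne.

Read from left to right, the drawn change joins the two ends of the three-atom chain N4, N8, C7 to the two carbons of the alkyne. Two bonds form: C7-C2 links the methylene end to the alkyne carbon that bears the hydrogen, and N4-C5 links the acetyl-bearing nitrogen to the alkyne carbon that bears the methyl group. No bond breaks outright. C7-N8, a double bond in the azomethine imine, drops to a single bond in the product. C2-C5, a triple bond in propyne, stands as a double bond in the product. The bond between the two nitrogens is a single bond on both sides of the arrow. The formal charges on N4 and N8 are gone from the product, which is neutral at every atom as drawn.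

The product holds a ring of five atoms: N4, N8, C7, C2 and C5. In it, N4 carries the acetyl group and is bonded to N8 and C5; N8 carries its methyl group and is bonded to N4 and C7. The methyl group of the alkyne and the acetyl group stand on neighbouring ring atoms, C5 and N4, and the two methyl groups stand on ring atoms separated by N4. The remaining ring atoms carry hydrogens: two on C7 and one on C2. How far have C7-C2 and N4-C5 come at the saddle point of the path traced down to both ends?

Counted from the complex of the two partners, the energies are electronic, at B3LYP-D3(BJ)/def2-SVP in the gas phase; how far a bond has come is measured by the share made of its change in Wiberg bond order from end to end of the path. The barrier comes to 11.2 kcal/mol, the reaction energy to -56.0 kcal/mol. At the saddle point C7-C2 measures 2.15 Å (bond order 0.34) and N4-C5 measures 2.45 Å (bond order 0.20). The 57 steps of its class, computed alike, have a median of 24% for how far the two forming bonds have come at the saddle point, and eight of ten lie between 23% and 26%; here it is 26% on the mean: this step lies at the upper edge of that span, within a point of its end. Halved at the median of their reaction energies, -58.7 kcal/mol, these steps show a median of 24% at the saddle points of the more downhill half and of 25% in the other half: within a point of each other: in this class the two halves do not part; this step is of the less downhill half. Its class beside two others computed alike, in the order of their median reaction energies; each gives that median and the median of how far the bonds have come at the saddle points: this step's own class, 57 steps: -58.7 kcal/mol, 24%; 299 steps of the kind a 1,3-dipolar cycloaddition of a sulfine (a thiocarbonyl oxide) to an alkene: -30.6 kcal/mol, 37%; 632 steps of the kind an electrocyclic ring opening of a cyclobutenone to a vinylketene: -1.5 kcal/mol, 59%. Within 2 points of the median of this step's class: there lie eight of ten or more of its steps, and so much a next step of the class has to allow for. At the more reliable ωB97M-V/def2-TZVP the median reaction energy for the 1,3-dipolar cycloaddition of a sulfine to an alkene would be about -27 kcal/mol in place of -30.6 kcal/mol.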